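`CC[B:4](CC)[C@H:8]1[CH:9]=[CH:5][CH:3]=[C:7]1C(F)F`

Let us start with what is on the board. A diethylboryl group, through B4, sits on C8 of a ring of five carbons. C8 also carries a hydrogen, and its ring neighbours are C9 and C7. C7 bears the difluoromethyl group, so that group stands right beside the carbon holding boron. We write the step as `CC[B:4](CC)[C@H:8]1[CH:9]=[CH:5][CH:3]=[C:7]1C(F)F>>CC[B:4](CC)[C@@H:9]1[CH:8]=[C:7](C(F)F)[CH:3]=[CH:5]1`. B4-C9 forms and B4-C8 breaks, so boron moves to the neighbouring ring carbon. C8-C7 rises to a double bond and C5-C3 rises to a double bond. C9-C5 drops to a single bond and C3-C7 drops to a single bond.

The step drawn here, read from left to right, is a [1,5]-sigmatropic shift of a boryl group around a cyclopentadiene ring.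

What should the climb look like from the structures alone? The forecaster pictured boron bridging C8 and C9 at the saddle point, with its empty orbital accepting density from the ring. It reasoned that the ethyl groups would weaken boron as an acceptor and push the barrier up. It argued that the difluoromethyl group would pull density from the diene and raise the barrier further.

For the two ends of the step, the forecaster reasoned that the isomers would differ only in which diene position carries the difluoromethyl group and in the contact of the boron-carbon bond with the substituted double bond. It expected those effects to cancel largely, and it judged the product the less stable isomer. It reasoned that an internal diene carbon would conjugate the group less favourably.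

Now we need a number. Unless something else is named, barriers are counted from the reactant at its lowest located minimum and given in electronic energy, in the gas phase, at ωB97M-V/def2-TZVP//B3LYP-D3(BJ)/def2-SVP. The calculation places the saddle point at a barrier of 6.1 kcal/mol above the reactant at its lowest located minimum, in electronic energy at ωB97M-V/def2-TZVP//B3LYP-D3(BJ)/def2-SVP in the gas phase. The blind forecast of 13.0 kcal/mol for the barrier in electronic energy above the reactant at its lowest located minimum at ωB97M-V/def2-TZVP//B3LYP-D3(BJ)/def2-SVP in the gas phase lies 6.9 kcal/mol over the calculated value.

That is one number for the saddle point, and we can quote others. Zero-point energy is the vibrational energy a molecule keeps even in its lowest state. With that term in, we have a barrier of 5.8 kcal/mol above the reactant at its lowest located minimum, in electronic energy with zero-point energy at ωB97M-V/def2-TZVP//B3LYP-D3(BJ)/def2-SVP in the gas phase. Enthalpy comes next, with a barrier of 5.5 kcal/mol above the reactant at its lowest located minimum, in enthalpy at ωB97M-V/def2-TZVP//B3LYP-D3(BJ)/def2-SVP in the gas phase. Free energy gives us a barrier of 5.4 kcal/mol above the reactant at its lowest located minimum, in free energy (harmonic, 1 atm) at ωB97M-V/def2-TZVP//B3LYP-D3(BJ)/def2-SVP in the gas phase. The low modes get their own treatment in a barrier of 5.8 kcal/mol above the reactant at its lowest located minimum, in free energy (low modes after Grimme, 1 atm) at ωB97M-V/def2-TZVP//B3LYP-D3(BJ)/def2-SVP in the gas phase. The change of standard state leaves us with a barrier of 5.4 kcal/mol above the reactant at its lowest located minimum, in free energy (harmonic, 1 M) at ωB97M-V/def2-TZVP//B3LYP-D3(BJ)/def2-SVP in the gas phase and a barrier of 5.8 kcal/mol above the reactant at its lowest located minimum, in free energy (low modes after Grimme, 1 M) at ωB97M-V/def2-TZVP//B3LYP-D3(BJ)/def2-SVP in the gas phase.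

Next we keep the structures and vary the method. On the geometries optimised at B3LYP-D3(BJ)/def2-SVP, the saddle point's and those of the minima on both sides, the barrier in electronic energy above the reactant at its lowest located minimum in the gas phase comes to 7.6 kcal/mol at B3LYP-D3(BJ)/def2-SVP, 7.6 kcal/mol at B3LYP-D3(BJ)/def2-TZVP, 5.4 kcal/mol at M06-2X/6-31G(d), 5.1 kcal/mol at M06-2X/def2-TZVP and 6.1 kcal/mol at ωB97M-V/def2-TZVP. Taking the shifts in turn, in electronic energy in the gas phase, the change from B3LYP-D3(BJ)/def2-SVP to B3LYP-D3(BJ)/def2-TZVP//B3LYP-D3(BJ)/def2-SVP moves the barrier, counted from the reactant at its lowest located minimum, by 0.0 kcal/mol: the two values count as about the same. Then in electronic energy in the gas phase, the change from B3LYP-D3(BJ)/def2-SVP to M06-2X/6-31G(d)//B3LYP-D3(BJ)/def2-SVP lowers the barrier, counted from the reactant at its lowest located minimum, by 2.2 kcal/mol. And in electronic energy in the gas phase, the change from B3LYP-D3(BJ)/def2-SVP to M06-2X/def2-TZVP//B3LYP-D3(BJ)/def2-SVP lowers the barrier, counted from the reactant at its lowest located minimum, by 2.5 kcal/mol.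

Where does the step lead? The calculation arrives at a reaction energy that comes to 2.0 kcal/mol between the minima at the two ends of the path, in electronic energy at ωB97M-V/def2-TZVP//B3LYP-D3(BJ)/def2-SVP in the gas phase. We also note a reaction energy that comes to 4.1 kcal/mol between the minima at the two ends of the path, in electronic energy at B3LYP-D3(BJ)/def2-SVP in the gas phase. The step ends with a reaction energy that comes to 1.6 kcal/mol between the reactant and the product, each at its lowest located minimum, in electronic energy at ωB97M-V/def2-TZVP//B3LYP-D3(BJ)/def2-SVP in the gas phase. The blind forecast of 0.5 kcal/mol for the reaction energy in electronic energy between the reactant and the product, each at its lowest located minimum at ωB97M-V/def2-TZVP//B3LYP-D3(BJ)/def2-SVP in the gas phase lies 1.1 kcal/mol under the calculated value and counts as a hit.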